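Notes to self on this step, structures before anything else. The starting molecule is `C#C[C:2](C)([OH:5])[O:3][C:1](C)=O`. C2 is the busy centre: it carries a methyl group, an ethynyl group, a hydroxyl group through O5, and a further oxygen, O3. That puts two oxygens on one carbon. O3 is joined on its other side to C1, the carbonyl carbon of an acetyl group. C1 therefore has three neighbours as drawn: its methyl group, its carbonyl oxygen and O3.

The reaction as drawn is `C#C[C:2](C)([OH:5])[O:3][C:1](C)=O>>C#C[C:2](C)=[O:3].C[C:1](=O)[OH:5]`. One molecule goes in and two come out, `C#C[C:2](C)=[O:3]` and `C[C:1](=O)[OH:5]`. In the ketone, C2 keeps its methyl and ethynyl groups and holds O3 by a double bond. In the acid, C1 keeps its methyl group and carbonyl oxygen and has O5 as its third neighbour, with the hydrogen still on O5.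

Bookkeeping, then. O5-C1 forms. O3-C1 breaks. C2-O5 breaks. C2-O3 rises to a double bond. So two bonds break and one forms, and the hydroxyl group ends up on C1 while the acetyl group leaves O3. The triple bond, both methyl groups and the carbonyl oxygen on C1 stand outside this list. The reacting atoms C1, O3, C2 and O5 form a ring of four atoms at the transition state.

What is open: where along the path does the transition state lie, how high is it, and do the bonds change together or one after the other?

The level is B3LYP-D3(BJ)/def2-SVP in the gas phase and the energies are given in electronic energy, unless something else is named; a barrier is counted from the minimum at the reactant end of the path. By bond order is meant the Wiberg bond order in the IAO basis.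

The pair to watch is O5 and C1, with O3-C1 and C2-O5 alongside: at 4% of the stretch of the path in which the bonds change the electronic energy at B3LYP-D3(BJ)/def2-SVP in the gas phase is 11.9 kcal/mol above the minimum at the reactant end of the path, with O5-C1 at 2.23 Å (bond order 0.05), O3-C1 at 1.42 Å (0.90), C2-O5 at 1.41 Å (0.96).

Now for the top of the path. Where does the transition state lie? The transition state lies at 55% of the stretch of the path in which the bonds change, and judged by how far the bond changes have come, the transition state is central.

How high is it? The step carries a barrier in electronic energy above the minimum at the reactant end of the path at B3LYP-D3(BJ)/def2-SVP in the gas phase that comes to 43.6 kcal/mol. Right beside it stands a barrier in electronic energy above the minimum at the reactant end of the path at ωB97M-V/def2-TZVP//B3LYP-D3(BJ)/def2-SVP in the gas phase that comes to 44.7 kcal/mol.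

Do the bonds of the ring change together or one after the other? Taking each bond's midpoint, O5-C1 reaches half of its change at 56% of the stretch of the path in which the bonds change, O3-C1 reaches half of its change at 44% of that stretch, and C2-O5 reaches half of its change at 57% of that stretch. At the transition state, O5-C1 and C2-O5 are about equally far along, and the path has a single stage.

Next, the ring itself at the top, with the same three bonds to read: at 55% of the stretch of the path in which the bonds change the electronic energy at B3LYP-D3(BJ)/def2-SVP in the gas phase is 43.6 kcal/mol above the minimum at the reactant end of the path, with O5-C1 at 1.71 Å (bond order 0.52), O3-C1 at 1.87 Å (0.35), C2-O5 at 1.74 Å (0.52).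

At 55% of that stretch the path is not yet at its end: the energy there lies 49.4 kcal/mol above the minimum at the product end of the path. The step comes with a -5.8 kcal/mol reaction energy in electronic energy between the minima at the two ends of the path at B3LYP-D3(BJ)/def2-SVP in the gas phase.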